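`C[C:2](C[C:8](=O)[NH:1]O)=[O:7]`

The bonds of this step change in a ring of four atoms at the saddle point, N1, C2, O7 and C8, and the reaction as drawn is `C[C:2](C[C:8](=O)[NH:1]O)=[O:7]>>C[C:2]1([NH:1]O)C[C:8](=O)[O:7]1`. The steps of one class all share one pattern of changing bonds between the same elements; in this step a carbon-nitrogen bond forms, a carbon-oxygen bond forms, a carbon-nitrogen bond breaks and a carbon-oxygen double bond becomes a single bond; the members are steps that start from one molecule, taken from two public data sets and computed anew. In the steps of one class the same bonds change and the same ones share an atom; the members have at most 9 non-hydrogen atoms. The reactant is an open chain that holds a ketone and a hydroxamic acid group, with one methylene carbon between them. C2 is the ketone carbon: it bears a methyl group, the methylene carbon and O7, its carbonyl oxygen. C8 is the carbonyl carbon of the hydroxamic acid: it bears the same methylene carbon, a carbonyl oxygen of its own and N1. N1 carries one hydrogen and a hydroxyl group. In the step N1-C8 breaks and N1-C2 forms, which puts the nitrogen on the ketone carbon. C8-O7 forms, and C2-O7 drops to a single bond. New in the product is a four-membered lactone ring of C2, O7, C8 and the methylene carbon. C2 now bears the hydroxyamino nitrogen N1 beside its methyl group, and C8 is the lactone carbonyl carbon, bonded to O7 in the ring. Measured from the minimum at the reactant end of the path, the two barriers share one level, B3LYP-D3(BJ)/def2-SVP in the gas phase, which also gave geometries and harmonic frequencies; in this class one molecule passes through the saddle point. Vibrations keep half a quantum each even at absolute zero: the zero-point energy; its change on the way to the saddle point goes into the barrier. -1.4 kcal/mol: that is the correction of this step, whose barrier is 68.7 kcal/mol in electronic energy and 67.3 kcal/mol with zero-point energy. In the 104 steps counted for this class the median correction is -1.8 kcal/mol, four in five from -3.2 kcal/mol to -0.8 kcal/mol; this step's correction lies inside that range. With only the electronic barrier of a further step in hand: take off 1.8 kcal/mol, keep 1.4 kcal/mol as margin; at least four of five counted steps lay inside. For this step the median correction gives 66.9 kcal/mol, the computed barrier 67.3 kcal/mol: a gap of 0.4 kcal/mol, inside the margin.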